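Groups first, as drawn in `CN1[CH2:9][CH:6]=[C:2](c2ccoc2)[CH2:8]1>>Cn1[cH:9][cH:6][c:2](-c2ccoc2)[cH:8]1.[H][H]`: a methyl group sits on the ring nitrogen, that nitrogen is the neighbour of both C9 and C8, and a furan ring sits on C2 through a furan carbon that has no bond to the oxygen.

As drawn, from left to right, this step is a loss of dihydrogen from a five-membered ring (a 1,4-elimination across the ring).

The reactant ring has five members, the nitrogen and four carbons, with one carbon-carbon double bond, C6-C2, and neither side of the reaction carries a formal charge. C9 is a methylene carbon between the nitrogen and C6; it holds H9 and one unnamed hydrogen. C8 is a methylene carbon between the nitrogen and C2; it holds H8 and one unnamed hydrogen. C6 holds one hydrogen and no other group. C2 holds no hydrogen; its third neighbour is the furan ring. So the furan ring stands on the alkene carbon next to C8, and the alkene carbon next to C9 is unsubstituted.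

The two hydrogens that end up as dihydrogen start on different carbons, C9 and C8. Those two carbons are joined through the nitrogen on one side of the ring and through C6 and C2 on the other. Two bonds break, H9-C9 and C8-H8, and one new bond forms, H9-H8. With the ring of the product written in alternating single and double bonds, C9-C6 rises to a double bond, C2-C8 rises to a double bond, and C6-C2 drops to a single bond.

What is new in the product is a pyrrole ring: C9, C6 and C8 each bear one hydrogen, and C2 bears the furan ring. Beside it stands dihydrogen, the second product.

B3LYP-D3(BJ)/def2-SVP for energies, geometries and harmonic frequencies alike, an ideal gas at 298.15 K and 1 atm; in this class one molecule passes through the saddle point, and barriers count from the reactant at its lowest located minimum. The Gibbs free energy of activation is the electronic barrier plus the changes in zero-point energy and thermal enthalpy, plus the entropy term, which is minus the temperature times the change in entropy. A correction of -4.7 kcal/mol leads from 47.1 kcal/mol in electronic energy to 42.4 kcal/mol in free energy. 159 reactions of the class are counted: their median correction is -4.1 kcal/mol, and four of five run from -4.8 kcal/mol to -3.7 kcal/mol; here it lies inside that range. Taking 4.1 kcal/mol off the electronic barrier of each of these reactions gave the one in free energy to within 0.7 kcal/mol in at least four cases in five: the margin to keep. 47.1 kcal/mol less 4.1 kcal/mol leaves 43.0 kcal/mol; computed: 42.4 kcal/mol; the gap, 0.6 kcal/mol, lies inside the margin.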